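`C=C[C:9]#[N+:4][O-:6].COB(OC)[C:5]#[CH:7]>>C=C[c:9]1[n:4][o:6][c:5](B(OC)OC)[cH:7]1`

`C=C[C:9]#[N+:4][O-:6].CC(C)(C)[C:5]#[CH:7]>>C=C[c:9]1[n:4][o:6][c:5](C(C)(C)C)[cH:7]1`

Each of the two reactions drawn here, read from left to right, is a 1,3-dipolar cycloaddition of a nitrile oxide to an alkyne.

Single change: the dimethoxyboryl member carries a dimethoxyboryl group on C5 of the alkyne, where the tert-butyl member carries a tert-butyl group. Everything else in the two drawings is identical. The nitrile oxide is the same molecule in both: a vinyl group on C9, C9 triple-bonded to N4, N4 with the formal positive charge, and N4 singly bonded to O6, which has the formal negative charge. The alkyne is terminal: C7 holds a hydrogen and C5 holds the varied group. In the dimethoxyboryl member, C5 is attached to boron, which bears two methoxy groups; in the tert-butyl member, C5 is attached to a quaternary carbon with three methyl groups. Two bonds form, in both reactions alike: C9-C7 and O6-C5. No bond is drawn as breaking. C9-N4 and C7-C5 are triple bonds in the reactants and ring bonds in the products. So the changed group sits directly on an atom that gains a bond: C5, which takes on O6. Each product is an isoxazole, a ring of five atoms running C9, N4, O6, C5, C7, with the vinyl group on C9 and a hydrogen on C7.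

Two barriers that lie 1.0 kcal/mol or less apart count as too close to call; all barriers here are electronic energies in the gas phase; each structure is the one optimised at B3LYP-D3(BJ)/def2-SVP, whatever the level of its energy; both members' barriers are counted from the separated molecules.

At B3LYP/def2-SVP the calculation gives 12.8 kcal/mol for the dimethoxyboryl member and 15.1 kcal/mol for the tert-butyl member; the gap is 2.3 kcal/mol, and the lower barrier is the dimethoxyboryl member's.

The dimethoxyboryl member comes to a barrier of 6.9 kcal/mol at B3LYP-D3(BJ)/def2-SVP, the tert-butyl member to one of 9.0 kcal/mol, a gap of 2.1 kcal/mol with the dimethoxyboryl member as the lower.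

With the change of level the dimethoxyboryl member's barrier moves by -5.9 kcal/mol and the tert-butyl member's by -6.1 kcal/mol; the tert-butyl member's barrier less the dimethoxyboryl member's makes a gap of +2.3 kcal/mol before the change and of +2.1 kcal/mol after, a move of 0.2 kcal/mol.

Taking the counted pairs of the class together, 182 pairs of 139 reactions, by size, the median move is 6.2 kcal/mol for a barrier and 0.5 kcal/mol for a gap, and eight gaps of ten move by 1.0 kcal/mol or less; 102 of the pairs have a gap that is called at B3LYP/def2-SVP: at B3LYP-D3(BJ)/def2-SVP the order is kept in 87 of these, turned round in none and too close to call in 15; this pair is one of those counted.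

For a further pair of this class, take the gap at B3LYP/def2-SVP as the estimate of the gap at B3LYP-D3(BJ)/def2-SVP, usually to within 1.0 kcal/mol; a barrier by itself moves by 6.2 kcal/mol in the median, at least twice as far as a gap (0.5 kcal/mol); these numbers leave aside how near either level comes to the truth.

Worked on this pair: a move of 0.2 kcal/mol, within the allowance of 1.0 kcal/mol; the dimethoxyboryl member has the lower barrier at B3LYP/def2-SVP and at B3LYP-D3(BJ)/def2-SVP alike: the order holds.

How often such an estimate holds was counted on some computed cases of the class; for further cases it may hold less often.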